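Begin at the reactant end of the path, before any bond has started to change, and take the reaction as it is drawn: `CC[C:4](=[O:3])/[C:5](OC(=O)OC)=[C:1](/C)[O:7][SiH3:6]>>CC/[C:4]([O:3][SiH3:6])=[C:5](\OC(=O)OC)[C:1](C)=[O:7]`. As drawn, from left to right, this step is a 1,5-shift of a silyl group between the two oxygens of a silyl enol ether of a 1,3-dicarbonyl compound.

What do you have in front of you at this end? Look at `CC[C:4](=[O:3])/[C:5](OC(=O)OC)=[C:1](/C)[O:7][SiH3:6]`: a chain of three carbons, C4, C5 and C1, with an oxygen on each of the two end carbons. C4 is a ketone carbon: it carries an ethyl group and a double bond to O3. C5, the middle carbon, has a single bond to C4 and a double bond to C1, and it bears a methyl carbonate group, attached through one of that group's oxygens. C1 carries a methyl group and O7. O7 in turn carries the silyl group, whose silicon, Si6, has three hydrogens as its other neighbours.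

Now go to the other end of the path, `CC/[C:4]([O:3][SiH3:6])=[C:5](\OC(=O)OC)[C:1](C)=[O:7]`. Where has the silyl group gone? It sits on O3. C1 is now the ketone carbon, with its methyl group and a double bond to O7, and C4 is an enol carbon, with its ethyl group and O3.

Which bonds change between these two structures? One bond forms, O3-Si6, and one bond breaks, O7-Si6. The other four lie in the chain and its two oxygens. C4-C5 rises to a double bond, and C1-O7 rises to a double bond. O3-C4 drops to a single bond, and C5-C1 drops to a single bond.

And what stays as it was? The ethyl group on C4, the methyl group on C1 and the carbonate group on C5 keep their places, and the three hydrogens stay on Si6. The two end carbons bear different groups, ethyl on one and methyl on the other, and that makes reactant and product two different molecules.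

How far have O3-Si6 and O7-Si6 come at the saddle point between these two ends?

Counted from the minimum at the reactant end of the path, the energies are electronic, at B3LYP-D3(BJ)/def2-SVP in the gas phase; how far a bond has come is measured by the share made of its change in Wiberg bond order from end to end of the path. 4.6 kcal/mol is the barrier, -1.0 kcal/mol the reaction energy. The saddle point in numbers: O3-Si6 1.90 Å (bond order 0.47) and O7-Si6 1.90 Å (bond order 0.47). The 31 steps of its class, computed alike, have a median of 50% for how far the two forming and breaking bonds have come at the saddle point, and eight of ten lie between 49% and 50%; here it is 49% on the mean: this step lies at the lower edge of that span, within a point of its end. These steps split at their median reaction energy, +0.7 kcal/mol: the less uphill half has its saddle points at a median of 49%, the other half at 50%: within a point of each other: in this class the two halves do not part; this step is of the less uphill half. Its class beside two others computed alike, in the order of their median reaction energies; each gives that median and the median of how far the bonds have come at the saddle points: 31 steps of the kind a gas-phase four-centre addition of a single alcohol molecule across the two carbons of a ketene: -38.8 kcal/mol, 46%; 376 steps of the kind a [2+2] cycloaddition of a ketene with a carbonyl compound to a beta-lactone: -30.4 kcal/mol, 34%; this step's own class, 31 steps: +0.7 kcal/mol, 50%. Eight of ten or more of the steps of this step's class keep within one point of its median; allow for as much on a next step of the class.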